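Which groups sit on the reacting atoms? In `C[Si](C)(C)O[C@H:4]1[C:5](C)=[CH:7][C:3]1=O>>C[Si](C)(C)O/[CH:4]=[C:5](/C)[CH:7]=[C:3]=O`, C4 bears a hydrogen and a trimethylsilyloxy group, C5 bears a methyl group, C7 bears a hydrogen, and C3 is a carbonyl carbon with its oxygen. The step drawn here, read from left to right, is an electrocyclic ring opening of a cyclobutenone to a vinylketene.

What is the reactant? It is a four-membered carbocycle that holds one ketone group and one carbon-carbon double bond. Inside the ring, C3 is joined to C4 and to C7, while C5 is joined to C4 by a single bond and to C7 by a double bond. C4 is the one saturated ring carbon and, as drawn, a stereocentre. It lies between the carbonyl carbon and the alkene carbon that carries the methyl group.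

Which bonds change? C3-C4 breaks, and the ring opens there. C7-C5 drops to a single bond. C3-C7 rises to a double bond, and C5-C4 rises to a double bond. The carbonyl group at C3, the oxygen on C4 and the methyl group on C5 keep their attachments.

What is new in the product? It is an open chain with a ketene end, in which C3 now bears two double bonds, one to its oxygen and one to C7. C4 is now an alkene carbon and has lost its stereocentre. As drawn, its silyloxy group and the methyl group on C5 stand on opposite sides of the new double bond.

The geometries come from B3LYP-D3(BJ)/def2-SVP; the barriers, electronic energies in the gas phase, count from the minimum at the reactant end of the path. This step's barrier reads 36.4 kcal/mol at B3LYP/def2-SVP and 35.8 kcal/mol at B3LYP-D3(BJ)/def2-SVP, a move by -0.6 kcal/mol. Its class, 91 steps computed alike, has a median of -0.6 kcal/mol for that change, with eight of ten from -1.0 kcal/mol to -0.3 kcal/mol: this step lies inside that span. In eight of ten or more of these steps the class's median, added to the barrier at B3LYP/def2-SVP, gave the barrier at B3LYP-D3(BJ)/def2-SVP to within 0.4 kcal/mol: on a next step of the class computed alike allow for that much. On this step itself 36.4 kcal/mol with the median added gives 35.8 kcal/mol, 0.0 kcal/mol from the 35.8 kcal/mol at B3LYP-D3(BJ)/def2-SVP: within that allowance.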